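I start with what is drawn. The reactant is `F[C:8]([CH2:3][CH2:7][CH:2]=[CH2:4])=[CH2:1]`. C8 carries the fluorine. C8 is doubly bonded to the methylene C1 and singly bonded to the methylene C3. C3 is joined to the methylene C7. C7 is joined to C2, and C2 is doubly bonded to the terminal methylene C4. So I have two double bonds with a two-carbon tether between them, and the fluorine sits on an inner alkene carbon.

Now the product, `F[C:8](=[CH2:3])[CH2:1][CH2:4][CH:2]=[CH2:7]`. I commit to the bond list. C4-C1 forms. C7-C3 breaks. C4-C2 drops to a single bond. C8-C1 drops to a single bond. C2-C7 rises to a double bond. C3-C8 rises to a double bond. The six reacting atoms make a ring at the transition state, and its shape is boat. Written without labels, the product is the same molecule as the reactant.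

What would one expect with no numbers at hand? The forecaster reasoned that the fluorine stands on an atom that makes or breaks no single bond, so its influence on the barrier should be limited. The forecaster judged the reaction to be close to thermoneutral, so the transition state should lie near the middle of the path. It reasoned that making and breaking would go hand in hand in a cyclic shift of this kind, so neither bond should change distinctly ahead of the other. The forecaster pictured a single continuous stage through one saddle point. The forecaster thought the boat shape would cost extra energy over the chair, and it thought the fluorine would take a little of that back.

Now I walk the path. I need conventions before any figure. On energies: barriers are counted from the minimum at the reactant end of the path; unless something else is named they are given in electronic energy, in the gas phase, at B3LYP-D3(BJ)/def2-SVP. On bonding: charges are IAO charges and bond orders are Wiberg bond orders in the IAO basis.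

I look at the two ends of the tether and the two methylene termini on the way up. The calculation gives this much: 27% into the stretch of the path in which the bonds change, the electronic energy at B3LYP-D3(BJ)/def2-SVP in the gas phase stands at 31.2 kcal/mol above the minimum at the reactant end of the path; C4-C1 is 2.39 Å long (bond order 0.16), C7-C3 is 1.91 Å long (0.74).

Next question: where is the top? On the place of the saddle point, the blind forecast that the transition state would be central holds: judged by how far the bond changes have come, the transition state is central.

How high is it? The calculation gives a 38.3 kcal/mol barrier in electronic energy above the minimum at the reactant end of the path at B3LYP-D3(BJ)/def2-SVP in the gas phase. Beside it stands a 43.7 kcal/mol barrier in electronic energy above the minimum at the reactant end of the path at ωB97M-V/def2-TZVP//B3LYP-D3(BJ)/def2-SVP in the gas phase. On the height, the blind forecast of 40.0 kcal/mol for the barrier in electronic energy above the minimum at the reactant end of the path at B3LYP-D3(BJ)/def2-SVP in the gas phase came out 1.7 kcal/mol too high, which counts as a hit.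

Then the sequence of the two single bonds. On that point, the blind forecast that the two bonds would change together along the path has the bond orders leaning against it: they put the breaking of C7-C3 ahead of the forming of C4-C1, though not by enough on every measure for a firm call.

I move on to the product side and look at the same two distances again. According to the calculation, 97% into the stretch of the path in which the bonds change, the electronic energy at B3LYP-D3(BJ)/def2-SVP in the gas phase stands at 17.1 kcal/mol above the minimum at the reactant end of the path; C4-C1 is 1.64 Å long (bond order 0.91), C7-C3 is 2.62 Å long (0.04).

One question is left: how many stages does the path have? On the shape of the path, the blind forecast that the path would run in one stage holds: the path runs in one stage.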